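Which groups sit on or next to the reacting atoms of `CC(=O)[CH:1]=[N+:8]=[N-:2].COC[C:6](C)=[S:4]>>COC[C@@:6]1(C)[N:2]=[N:8][C@H:1](C(C)=O)[S:4]1`? On the left stands the diazo compound. Its carbon C1 carries one hydrogen and an acetyl group, so the carbonyl carbon of that group is bonded directly to C1. C1 is joined to N8, and N8 to the end nitrogen N2; N8 is drawn with a formal positive charge and N2 with a formal negative charge. On the right stands the thiocarbonyl compound. Its carbon C6 carries a methyl group and a methoxymethyl group, and its sulfur S4 is bonded to C6 alone. The ether oxygen of the methoxymethyl group is separated from C6 by one methylene carbon.

As drawn, from left to right, this step is a 1,3-dipolar cycloaddition of a diazo compound to a thiocarbonyl group.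

Which bonds form, and between which atoms? Two bonds form. C1-S4 joins the diazo carbon to the sulfur, and N2-C6 joins the end nitrogen to the thiocarbonyl carbon. Each of the two links one molecule to the other.

What becomes of the bonds already present? C1-N8 drops to a single bond. S4-C6 drops to a single bond. N8-N2 is drawn as a double bond on both sides of the arrow, so the drawing shows no change for it. The formal charges on N8 and N2 are absent from the product as drawn.

What does the product look like? It holds a ring of five atoms, running C1, N8, N2, C6, S4 and back to C1, with the sulfur between the two ring carbons. C1 keeps its hydrogen and its acetyl group, and C6 keeps its methyl group and its methoxymethyl group. Each of these two carbons now has four neighbours joined by single bonds, and each is drawn as a stereocentre.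

What shape do the reacting atoms take on the way there? At the saddle point they form a ring of five atoms, and the carbonyl of the acetyl group lies s-cis to the reacting C1-N8 double bond. In the calculation, a path was followed from that saddle point down to both ends.

How far a bond has come means the share that it has made of its change in Wiberg bond order between the path's two ends; energies are electronic, at B3LYP-D3(BJ)/def2-SVP, in the gas phase, counted from the complex of the two partners. 15.1 kcal/mol up to the saddle point, -10.9 kcal/mol from end to end of the path. The saddle point has C1-S4 at 2.44 Å (bond order 0.34) and N2-C6 at 2.14 Å (bond order 0.36).

On the mean the two forming bonds have come 36% of their way at the saddle point; the 49 steps of its class computed alike show a median of 31%, eight of ten between 27% and 37%: this step lies at the upper edge of that span, within a point of its end. Cut in two at their median reaction energy, -23.1 kcal/mol, these steps part so: the more downhill half has its saddle points at a median of 28%, the other half at 36%: in this class the bonds have come less far at the saddle points of the more downhill steps; this step is of the less downhill half. Three classes, computed alike and ordered by their median reaction energies, each with that median and, behind it, the median of how far the bonds have come at its saddle points: a 1,3-dipolar cycloaddition of a nitrile imine to an alkene, 281 steps: -56.1 kcal/mol, 23%; this step's class, 49 steps: -23.1 kcal/mol, 31%; a 1,5-shift of an acyl group between the two oxygens of an enol ester of a 1,3-dicarbonyl compound, 183 steps: +0.3 kcal/mol, 50%. Eight of ten or more of the steps of this step's class keep within 6 points of its median; allow for as much on a next step of the class; less far the more downhill that next step is. B3LYP-D3(BJ)/def2-SVP puts this step's reaction energy too high: on the same geometries ωB97M-V/def2-TZVP gives -18.3 kcal/mol. At ωB97M-V/def2-TZVP the median reaction energy for this step's class would be about -31 kcal/mol in place of -23.1 kcal/mol.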